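`COB(OC)[C:11]1=[CH:4][C@@H:10]2[CH:8]=[CH:9][C@H:5]1[C:2](=O)[O:7]2>>O=[C:2]=[O:7].COB(OC)[c:11]1[cH:5][cH:9][cH:8][cH:10][cH:4]1`

`O=[C:2]1[C@H:5]2[CH:9]=[CH:8][C@@H:10]([O:7]1)[CH:4]=[CH:11]2>>O=[C:2]=[O:7].[cH:5]1[cH:9][cH:8][cH:10][cH:4][cH:11]1`

Each of the two reactions drawn here, read from left to right, is a retro-Diels-Alder loss of carbon dioxide from the bicyclic adduct of a 2-pyrone and an alkyne.

The skeleton is the same in both reactions. C5 and C10 are bridgehead carbons joined by three bridges: the ester bridge, with C2 attached to C5 and O7 attached to C10; the alkene C9-C8, with C9 attached to C5 and C8 attached to C10; and the alkene C11-C4, with C11 attached to C5 and C4 attached to C10. Two bonds break, C5-C2 and C10-O7, and no bond forms. The ester bridge leaves as carbon dioxide: C2 keeps its carbonyl oxygen, and O7-C2 gains double-bond character. The other six atoms, C5, C9, C8, C10, C4 and C11, make up the benzene ring of the other product. The one group that is changed stands on C11: the dimethoxyboryl member carries a boron atom with two methoxy groups there, and the hydrogen member carries a hydrogen atom. C11 is an end of neither breaking bond; it is joined directly to C5, an end of C5-C2, and is separated from C10 by C4. The products are carbon dioxide and dimethoxyborylbenzene from the dimethoxyboryl member, and carbon dioxide and benzene from the hydrogen member.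

Gaps of 1.0 kcal/mol or less are left uncalled; one set of geometries, from B3LYP-D3(BJ)/def2-SVP, serves both kinds of energy, and the harmonic frequencies come from there too; both members' barriers are counted from the reactant at its lowest located minimum; the level and the medium stay the same throughout: B3LYP-D3(BJ)/def2-SVP, in the gas phase; 298.15 K and 1 atm, ideal gas, are the conditions of the free energies.

In electronic energy the calculation gives 15.8 kcal/mol for the dimethoxyboryl member and 13.9 kcal/mol for the hydrogen member; the hydrogen member's is the lower by 1.9 kcal/mol.

In free energy one finds a barrier of 12.9 kcal/mol for the dimethoxyboryl member and of 12.1 kcal/mol for the hydrogen member: 0.8 kcal/mol apart, and so too close to call.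

The dimethoxyboryl member's barrier moves by -2.9 kcal/mol from electronic energy to free energy, the hydrogen member's by -1.8 kcal/mol; taken as the hydrogen member's barrier less the dimethoxyboryl member's, the gap is -1.9 kcal/mol in electronic energy and -0.8 kcal/mol in free energy, a move of 1.1 kcal/mol.

With 330 pairs of 248 reactions of this class counted, the sizes of the moves have these medians: 1.9 kcal/mol for a barrier, 0.2 kcal/mol for a gap; for eight of ten gaps the move is 0.4 kcal/mol or less; the order that is called in electronic energy, in 130 pairs, stands in free energy in 103, is turned round in none and is too close to call in 27; this pair is one of those counted.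

If a further pair of this class is in question, the gap in free energy is usually found within 0.4 kcal/mol of the gap in electronic energy; a single barrier is another matter: its median move, 1.9 kcal/mol, is at least twice the gap's, 0.2 kcal/mol; none of these numbers says how accurate the harmonic treatment is.

The gap of this pair moves by 1.1 kcal/mol, which lies beyond the 0.4 kcal/mol that covers eight cases of ten; the hydrogen member has the lower barrier in electronic energy; in free energy the two are too close to call.

How often such an estimate holds was counted on some computed cases of the class; for further cases it may hold less often.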